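`C1CC1[C:9](=[CH2:3])[CH2:1][CH2:7][C:8](C1CC1)=[CH2:4]`

Look at the diene as drawn, `C=C(CCC(=C)C1CC1)C1CC1`. Each of its two alkene units carries a cyclopropyl group on the inner carbon: one group on C9, the other on C8. The outer ends of those alkenes, C3 and C4, are bare methylene ends with only hydrogen on them. C9 is tied to C1 and C8 is tied to C7, and C1 and C7 are the two methylene carbons in the middle of the chain, joined to each other by a single bond. Each cyclopropyl group is a ring of three carbons, and neither ring has a bond on the list of changes.

The change itself can be read straight off the drawing: `C1CC1[C:9](=[CH2:3])[CH2:1][CH2:7][C:8](C1CC1)=[CH2:4]>>C1CC1[C:9]([CH2:3][CH2:4][C:8](C1CC1)=[CH2:7])=[CH2:1]`. This is a Cope rearrangement. C3-C4 forms and C1-C7 breaks. C9-C1 rises to a double bond and C7-C8 rises to a double bond, while C3-C9 drops to a single bond and C8-C4 drops to a single bond. Swap the labels and the product, `C=C(CCC(=C)C1CC1)C1CC1`, is the same molecule as the reactant, with a cyclopropyl group on each inner carbon and two methylene carbons in the middle.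

There is one set of bond changes and there are two ways to reach it. Both paths make and break the very same bonds, and in both the reacting atoms form a ring of six atoms at the transition state. The paths differ in the name of that ring's shape: one goes through a boat, the other through a chair.

The forecaster reasoned that each cyclopropyl group would help carry the partial radical character at C9 and C8. That help should be open to both shapes and should not separate them strongly. The forecaster argued that the boat would bring the two cyclopropyl groups face to face across the ring, and that the chair would set them on opposite sides. The forecaster expected that the chair path would have the lower barrier. It reasoned that the loosened transition state would make the gap somewhat smaller than in the parent hexadiene, and that a gap would remain.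

What follows is electronic energy at ωB97M-V/def2-TZVP on geometries from B3LYP-D3(BJ)/def2-SVP in the gas phase wherever nothing else is named, with each barrier counted from the reactant at its lowest located minimum. The blind forecast that the chair path would have the lower barrier holds: the barrier in electronic energy above the reactant at its lowest located minimum at ωB97M-V/def2-TZVP//B3LYP-D3(BJ)/def2-SVP in the gas phase on the chair path, 37.4 kcal/mol, is lower than that on the boat path, 45.5 kcal/mol. On the size of the gap, the blind forecast of 5.0 kcal/mol for the gap by which the chair path would lie below the other, both barriers taken in electronic energy above the reactant at its lowest located minimum at ωB97M-V/def2-TZVP//B3LYP-D3(BJ)/def2-SVP in the gas phase, came out 3.1 kcal/mol too small.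

Now to the geometry at the two saddle points, starting from the ring of six atoms in the boat. The optimised structure has lengths of 2.18 Å for C3-C4 and 2.18 Å for C1-C7 at the boat transition state. The ring of six atoms in the chair comes next, with lengths of 1.85 Å for C3-C4 and 1.82 Å for C1-C7 at the chair transition state.

Distances are one measure and bond orders are another: bond orders are Wiberg bond orders in the IAO basis, at B3LYP-D3(BJ)/def2-SVP. For the forming bond, the share of its change in bond order that C3-C4 has made at the boat transition state, 44%, is smaller than that at the chair transition state, 65%. For the breaking bond, the share of its change in bond order that C1-C7 has made at the chair transition state, 35%, is smaller than that at the boat transition state, 56%. Within the chair alone, C3-C4 is further along than C1-C7 at the chair transition state. As for the position along the path, the transition state is central in both paths.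

Back to the two barriers as a pair: the barrier in electronic energy above the reactant at its lowest located minimum at ωB97M-V/def2-TZVP//B3LYP-D3(BJ)/def2-SVP in the gas phase of the chair path lies 8.1 kcal/mol below that of the boat path. The chair path is favoured over the boat path, of the paths computed. The two sides of the reaction are one molecule as drawn, and the reaction energy in electronic energy between the separate, relaxed molecules of the two sides at ωB97M-V/def2-TZVP//B3LYP-D3(BJ)/def2-SVP in the gas phase on the boat path, 0.0 kcal/mol, and that on the chair path, 0.0 kcal/mol, are about the same. One further pair of barriers belongs here: the barrier in electronic energy above the reactant at its lowest located minimum at B3LYP-D3(BJ)/def2-SVP in the gas phase on the boat path, 39.0 kcal/mol, is higher than that on the chair path, 32.4 kcal/mol.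

Does the length of the forming bond at the transition state go along with the barrier here?

In this pair the lower barrier in electronic energy above the reactant at its lowest located minimum at ωB97M-V/def2-TZVP//B3LYP-D3(BJ)/def2-SVP in the gas phase goes with the shorter C3-C4 distance at the transition state.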